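The dimethoxymethyl member: `COC(OC)[C@H](C)[c:8]1[n:1][s:3][c:2](=O)[o:4]1>>COC(OC)[C@H](C)[C:8]#[N+:1][S-:3].O=[C:2]=[O:4]`

The 1,3-dioxolan-2-yl member: `C[C@@H](C1OCCO1)[c:8]1[n:1][s:3][c:2](=O)[o:4]1>>C[C@@H](C1OCCO1)[C:8]#[N+:1][S-:3].O=[C:2]=[O:4]`

Read from left to right, both reactions drawn here are of one class: each is a loss of carbon dioxide from a 1,3,4-oxathiazol-2-one to a nitrile sulfide.

The single change between the two structures lies in the side chain: the dimethoxymethyl member carries two separate methoxy groups on one carbon, whereas in the 1,3-dioxolan-2-yl member the two oxygens on that carbon are joined by a two-carbon bridge. This bridge closes a five-membered ring of three carbons and two oxygens. The heterocycle common to both reactants is also five-membered, with two carbons, one nitrogen, one sulfur and one oxygen. Its atoms run C8, N1, S3, C2, O4 and back to C8; C2 carries the carbonyl oxygen and C8 carries the side chain. In both reactions C8-O4 breaks and S3-C2 breaks, and C2-O4 rises to a double bond. The side chain joins C8 through a carbon bearing a hydrogen and a methyl group. That carbon stands next to C8, and the changed group is attached to it, one atom further off. The products are carbon dioxide, which holds C2, O4 and the carbonyl oxygen, and a nitrile sulfide, in which C8 is triply bonded to N1, with a formal positive charge on N1 and a formal negative charge on S3.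

The level B3LYP-D3(BJ)/def2-SVP and the gas phase apply to every barrier here; both kinds of energy are computed on one set of geometries, optimised at B3LYP-D3(BJ)/def2-SVP, with the harmonic frequencies from there; the zero of both barriers is the reactant at its lowest located minimum; at 1.0 kcal/mol or less a gap counts as too close to call; for the free energies every molecule counts as an ideal gas at 1 atm and 298.15 K.

In electronic energy the calculation gives 31.0 kcal/mol for the dimethoxymethyl member and 32.0 kcal/mol for the 1,3-dioxolan-2-yl member; the gap, 1.0 kcal/mol, is too close to call.

In free energy, the dimethoxymethyl member has a barrier of 28.4 kcal/mol and the 1,3-dioxolan-2-yl member one of 29.7 kcal/mol; between the two lies a gap of 1.3 kcal/mol, the dimethoxymethyl member being the lower.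

With the change of the kind of energy the dimethoxymethyl member's barrier moves by -2.6 kcal/mol and the 1,3-dioxolan-2-yl member's by -2.3 kcal/mol; with its sign, as the 1,3-dioxolan-2-yl member's barrier less the dimethoxymethyl member's, the gap reads +1.0 kcal/mol and then +1.3 kcal/mol: a move of 0.3 kcal/mol.

Over 189 counted pairs, made of 157 reactions of this class, a gap moves by 0.2 kcal/mol in the median where a barrier moves by 3.3 kcal/mol (sizes alone), and by 0.5 kcal/mol or less in eight pairs of ten; where the gap is called in electronic energy, in 73 pairs, the order holds in free energy in 64, turns in none and is too close to call in 9; the count takes in this pair too.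

As for a further pair of this class, carry the gap over from electronic energy to free energy unchanged and allow 0.5 kcal/mol, which covers eight cases of ten; the barriers themselves move at least twice as far: 3.3 kcal/mol in the median against 0.2 kcal/mol; the 0.5 kcal/mol comes from the spread of the gaps' moves and says nothing of the error of the harmonic treatment.

Here the gap moves by 0.3 kcal/mol, which is within the allowance of 0.5 kcal/mol; the order of the two is too close to call in electronic energy and called in free energy, with the dimethoxymethyl member the lower.

How often such an estimate holds was counted on some computed cases of the class; for further cases it may hold less often.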